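The bonds to make and break come straight off the labels: `C[C:7](=[O:5])[CH:10]=[C:9]=[O:2].COC[C:4]#[CH:6]>>COC[c:4]1[c:9](=[O:2])[cH:10][c:7](C)[o:5][cH:6]1`. The step drawn here, read from left to right, is a [4+2] cycloaddition of an alpha-oxoketene with an alkyne to a 4H-pyran-4-one. The new bonds are O5-C6 and C9-C4. In the oxoketene, a chain of four carbons, C7 carries a methyl group and the carbonyl oxygen O5. C10 carries one hydrogen and links C7 to C9, and C9 is the ketene carbon, double-bonded to both C10 and O2. The alkyne partner is a small ether: C6 is its terminal carbon with one hydrogen, and C4 carries a methoxymethyl group. O5 bonds to the terminal carbon C6, and the ketene carbon C9 bonds to C4, the alkyne carbon with the substituent. The product is one molecule with a ring of six atoms: O5, C6, C4, C9, C10 and C7. No connection between atoms is gone on the product side; the changes among the old bonds are changes of type. O5-C7 drops to a single bond, C10-C9 drops to a single bond, and C7-C10 rises to a double bond. C6-C4, a triple bond in the alkyne, is a double bond in the ring. In the product, C9 is a ring ketone carbon bearing O2, with C4 and C10 on either side. The geometries come from B3LYP-D3(BJ)/def2-SVP and stay the same at both levels; the comparison is of electronic energies in the gas phase; a reaction energy is the difference between the separate, relaxed molecules of the two sides. For this step the calculation gives a reaction energy of -61.3 kcal/mol at B3LYP/def2-SVP and of -67.1 kcal/mol at B3LYP-D3(BJ)/def2-SVP: a shift of -5.8 kcal/mol. In this class, with 277 steps counted, the median shift is -6.0 kcal/mol, with eight of ten between -7.2 kcal/mol and -4.8 kcal/mol; among those counted, this step lies inside that span. For a further step in this class, the class's rule gives that step's reaction energy at B3LYP-D3(BJ)/def2-SVP as the one at B3LYP/def2-SVP less 6.0 kcal/mol, with a margin of 1.2 kcal/mol, that span's farthest reach from its median; the margin tells how well the one level can stand in for the other in this class, not how accurate either is. Applied to this step, the rule turns -61.3 kcal/mol into -67.3 kcal/mol (less 6.0 kcal/mol); the calculation at B3LYP-D3(BJ)/def2-SVP has -67.1 kcal/mol, 0.2 kcal/mol away, inside the margin. With the geometries unchanged, a better level, ωB97M-V/def2-TZVP, gives this step a reaction energy of -59.8 kcal/mol.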